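`FC(F)[C:6]1=[C:5](C(F)(F)F)[O:10][C:4](=[O:3])[C:9]1=[O:1]`

C5 bears a trifluoromethyl group and C6 a difluoromethyl group, and these two carbons share the ring double bond. O10 joins C5 to C4, which carries the carbonyl oxygen O3. C9, with its carbonyl oxygen O1, lies between C4 and C6. The reactant is a five-membered ring with two adjacent carbonyl groups.

The reaction as drawn is `FC(F)[C:6]1=[C:5](C(F)(F)F)[O:10][C:4](=[O:3])[C:9]1=[O:1]>>[O+:3]#[C-:4].FC(F)[C:6]([C:5](C(F)(F)F)=[O:10])=[C:9]=[O:1]`.

The step drawn here, read from left to right, is a loss of carbon monoxide from a furan-2,3-dione to an alpha-oxoketene.

Which bonds change? Two bonds break, O10-C4 and C4-C9, so C4 departs with O3. O10-C5 rises to a double bond, C9-C6 rises to a double bond, C4-O3 rises to a triple bond, and C6-C5 drops to a single bond.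

How high should the climb be? The forecaster pictured C4 cut away from both ring neighbours at once. It reasoned that this extrusion is pericyclic in character. It judged that rings of this kind lose the carbonyl carbon under moderate heating, and it expected a barrier to match.

What should the balance of the step be? The forecaster reasoned that the strong triple bond of carbon monoxide should repay a large part of the cost of the two broken bonds. It thought that conjugation between the new acyl carbonyl and the ketene would stabilize the product. The forecaster expected the fragmentation to be slightly uphill in electronic energy.

What does the calculation say on the height? Energies are given in electronic energy at ωB97M-V/def2-TZVP//B3LYP-D3(BJ)/def2-SVP in the gas phase, unless something else is named, and a barrier is counted from the reactant at its lowest located minimum. The saddle point stands at a 24.0 kcal/mol barrier in electronic energy above the reactant at its lowest located minimum at ωB97M-V/def2-TZVP//B3LYP-D3(BJ)/def2-SVP in the gas phase. The blind forecast of 33.0 kcal/mol for the barrier in electronic energy above the reactant at its lowest located minimum at ωB97M-V/def2-TZVP//B3LYP-D3(BJ)/def2-SVP in the gas phase was 9.0 kcal/mol too high.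

From where else can the count start? The minimum at the reactant end of the path is a starting point of its own, and the calculation has a 23.5 kcal/mol barrier in electronic energy above the minimum at the reactant end of the path at ωB97M-V/def2-TZVP//B3LYP-D3(BJ)/def2-SVP in the gas phase.

What do other levels give on the same structures? Keeping the structures of the saddle point and of the minima on both sides as B3LYP-D3(BJ)/def2-SVP gave them, the barrier in electronic energy above the reactant at its lowest located minimum in the gas phase is 24.7 kcal/mol at B3LYP-D3(BJ)/def2-SVP, 23.9 kcal/mol at B3LYP/6-31G(d), 23.4 kcal/mol at B3LYP-D3(BJ)/6-31G(d), 26.4 kcal/mol at M06-2X/6-31G(d) and 24.0 kcal/mol at ωB97M-V/def2-TZVP. Taking each against the level that produced the geometries, going from B3LYP-D3(BJ)/def2-SVP to B3LYP/6-31G(d)//B3LYP-D3(BJ)/def2-SVP, in electronic energy in the gas phase, moves the barrier, counted from the reactant at its lowest located minimum, by 0.7 kcal/mol, which counts as about the same. With the same functional and another basis set, going from B3LYP-D3(BJ)/def2-SVP to B3LYP-D3(BJ)/6-31G(d)//B3LYP-D3(BJ)/def2-SVP, in electronic energy in the gas phase, lowers the barrier, counted from the reactant at its lowest located minimum, by 1.2 kcal/mol. With another functional on that basis set, going from B3LYP-D3(BJ)/def2-SVP to M06-2X/6-31G(d)//B3LYP-D3(BJ)/def2-SVP, in electronic energy in the gas phase, raises the barrier, counted from the reactant at its lowest located minimum, by 1.8 kcal/mol.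

What do continuum solvents do? For toluene, going from the gas phase to a conductor-like polarizable continuum model of toluene at B3LYP-D3(BJ)/def2-SVP, in electronic energy, moves the barrier, counted from the reactant at its lowest located minimum, by 1.0 kcal/mol, which counts as about the same. The second model of toluene is the next case: going from the gas phase to the SMD (solvation model based on density) continuum model of toluene at B3LYP-D3(BJ)/def2-SVP, in electronic energy, raises the barrier, counted from the reactant at its lowest located minimum, by 1.8 kcal/mol. For acetonitrile, going from the gas phase to a conductor-like polarizable continuum model of acetonitrile at B3LYP-D3(BJ)/def2-SVP, in electronic energy, raises the barrier, counted from the reactant at its lowest located minimum, by 1.7 kcal/mol. The second model of acetonitrile comes last: going from the gas phase to the SMD (solvation model based on density) continuum model of acetonitrile at B3LYP-D3(BJ)/def2-SVP, in electronic energy, raises the barrier, counted from the reactant at its lowest located minimum, by 3.0 kcal/mol.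

Where does the step lead? The path shows a 13.1 kcal/mol reaction energy in electronic energy between the minima at the two ends of the path at B3LYP-D3(BJ)/def2-SVP in the gas phase. The same path carries a 6.6 kcal/mol reaction energy in electronic energy between the minima at the two ends of the path at ωB97M-V/def2-TZVP//B3LYP-D3(BJ)/def2-SVP in the gas phase. The products have a 7.7 kcal/mol reaction energy in electronic energy between the separate, relaxed molecules of the two sides at ωB97M-V/def2-TZVP//B3LYP-D3(BJ)/def2-SVP in the gas phase. The blind forecast of 4.0 kcal/mol for the reaction energy in electronic energy between the separate, relaxed molecules of the two sides at ωB97M-V/def2-TZVP//B3LYP-D3(BJ)/def2-SVP in the gas phase was 3.7 kcal/mol too low.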